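The bonds to be made and broken can be read straight off the atom labels in `CCC[C:1]#[N+:4][S-:2].CO[C:7](C)=[CH2:8]>>CCC[C:1]1=[N:4][S:2][C@@:7](C)(OC)[CH2:8]1`. The step drawn here, read from left to right, is a 1,3-dipolar cycloaddition of a nitrile sulfide to an alkene. Two bonds form, C1-C8 and S2-C7, and they join the two molecules at both ends. The nitrile sulfide is a chain of carbon, nitrogen and sulfur: C1 carries a propyl group and is triple-bonded to N4, which bears a formal positive charge, and N4 is singly bonded to S2, which bears a formal negative charge. In the alkene, C7 carries a methyl group and a methoxy group, and C8 is a bare methylene end. In the product, C8-C7 drops to a single bond, and C1-N4, drawn triple in the reactant, is drawn double. Both formal charges are gone. The new ring has five atoms, C1, N4, S2, C7 and C8, with the propyl group on C1. C7 now holds four different groups, namely methyl, methoxy, S2 and C8, and is drawn with one definite configuration. The level is B3LYP-D3(BJ)/def2-SVP throughout, and the kind of energy is electronic; a solvent model enters by single points alone, on the geometries optimised in the gas phase; each barrier stands above the separated molecules. This step's barrier is 5.6 kcal/mol in the gas phase and 6.7 kcal/mol in a conductor-like polarizable continuum model of toluene; that makes a shift of +1.1 kcal/mol. Looking at all 570 counted steps of this class, the shifts centre on a median of +1.4 kcal/mol, with eight of ten inside +0.9 kcal/mol to +2.3 kcal/mol; this step, itself counted, lies within that span. Should a further step of the class come up, add 1.4 kcal/mol to its barrier in the gas phase to estimate the one in the conductor-like model of toluene; that estimate has a margin of 0.9 kcal/mol, the span's greatest distance from the median; the margin tells how well the one medium's barrier can stand in for the other's, nothing on the continuum model's accuracy; more than half of the median shift is margin here (0.9 kcal/mol of 1.4 kcal/mol): the direction carries to a further step, the size much less so. For the step at hand, 5.6 kcal/mol plus 1.4 kcal/mol gives 7.0 kcal/mol; the barrier computed in the conductor-like model of toluene is 6.7 kcal/mol; the two lie 0.3 kcal/mol apart, inside the margin; the barrier in the gas phase, left as it is, lies 1.1 kcal/mol from the value computed in the conductor-like model of toluene.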